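A: Here are the structures: `C=C/[CH:4]=[C:1](C1CCC1)\[CH:2]=[CH:5]/[CH3:6]>>C=C[CH2:4]/[C:1](C1CCC1)=[CH:2]\[CH:5]=[CH2:6]`. The forecaster thought straight away of H6 leaving C6 for C4 across a five-atom chain.

B: What does the chain look like as drawn?

A: C6 is the methyl carbon on C5. C5 is doubly bonded to C2, C2 is singly bonded to C1, and C1 is doubly bonded to C4. C1 carries the cyclobutyl group and C4 carries a vinyl group. H6-C6 breaks and H6-C4 forms. C6-C5 and C2-C1 rise to double bonds, while C5-C2 and C1-C4 drop to single bonds.

B: How would you name the step?

A: The step drawn here, read from left to right, is a [1,5]-sigmatropic hydrogen shift.

B: What height did the forecaster reason toward?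

A: The forecaster argued that the conjugation of the triene would be partly lost in the product, so that the step would cost energy. The forecaster assumed that the alkyl and vinyl substitution would ease the cyclic transition state against the bare parent system. That cost should push the barrier back up, and the forecaster weighed the two effects into one estimate.

B: And the bonds at the saddle point?

A: The transition state should lean a little toward the product. H6-C4 should then be a bit shorter than H6-C6, with both as partial bonds. The forecaster concluded that the bias would be small and that the transition state would be central.

B: Now the calculation. How high is the pass?

A: What follows is enthalpy at ωB97M-V/def2-TZVP on geometries from B3LYP-D3(BJ)/def2-SVP in the gas phase, with each barrier counted from the reactant at its lowest located minimum, wherever nothing else is named. The step carries a 4.2 kcal/mol reaction energy at ωB97M-V/def2-TZVP//B3LYP-D3(BJ)/def2-SVP in the gas phase, in enthalpy, between the reactant and the product, each at its lowest located minimum. To get across, the molecule has to pass a barrier of 38.9 kcal/mol at ωB97M-V/def2-TZVP//B3LYP-D3(BJ)/def2-SVP in the gas phase, in enthalpy, above the reactant at its lowest located minimum. The blind forecast of 34.0 kcal/mol for the barrier in enthalpy above the reactant at its lowest located minimum at ωB97M-V/def2-TZVP//B3LYP-D3(BJ)/def2-SVP in the gas phase came out 4.9 kcal/mol too low.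

B: What lengths frame the hydrogen's journey?

A: The two ends of the path have H6-C6 measuring 1.10 Å at the reactant end of the path and H6-C4 measuring 1.11 Å at the product end of the path. The optimised saddle point has H6-C4 measuring 1.47 Å at the transition state. The forecast of 1.40 Å for H6-C4 came out 0.07 Å too short, which counts as a hit. On the other side of the hydrogen the structure has H6-C6 measuring 1.41 Å. The forecast of 1.45 Å for H6-C6 came out 0.04 Å too long, which counts as a hit. H6-C4 at the transition state, 1.47 Å, is longer than H6-C6, 1.41 Å. The forecaster's guess that H6-C4 would be the shorter bond does not hold.

B: How does the path run between those ends?

A: The path runs in one stage, and along the path H6-C6 and H6-C4 change together.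

B: What do the bond orders say at the saddle point?

A: The charges are IAO charges and the bond orders are of Wiberg's kind, in the IAO basis, at B3LYP-D3(BJ)/def2-SVP. The two bonds to hydrogen have an H6-C4 bond order of 0.43 at the transition state and an H6-C6 bond order of 0.47. Along the chain stand a C6-C5 bond order of 1.42 and a C2-C1 bond order of 1.48. The remaining two chain bonds show a C5-C2 bond order of 1.40 and a C1-C4 bond order of 1.26.

B: And the charge on the migrating hydrogen?

A: H6 carries 0.14 e on H6 at the reactant end of the path and 0.14 e on H6 at the transition state.

B: How far have the two bonds come, then?

A: H6-C4 stands at 46% of its change in bond order, and H6-C6 stands at 51% of its change in bond order. The two forming and breaking bonds have made 48% of their change in bond order on average. The calculation also reports a synchronicity of 0.95 at the transition state. The blind forecast that the transition state would be central holds: this is a central transition state.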